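Start at the reactant end of the path, before any bond has started to change. The step as drawn is `c1coc([C@H:7]2C[CH:9]=[CH:6][CH:4]=[CH:3]2)n1>>c1coc([C:7]2=[CH:3][CH:4]=[CH:6][CH2:9]C2)n1`. The step drawn here, read from left to right, is a [1,5]-sigmatropic hydrogen shift.

I go through it the way I check a starting material, carbon by carbon. On the left stands a six-membered carbon ring with two double bonds, a cyclohexadiene, and an oxazole ring hangs off it as the one substituent. C7 is the saturated ring carbon that holds that substituent. It bears H7, the oxazole ring, attached through the oxazole carbon that lies between oxygen and nitrogen, and two ring neighbours, C3 and the ring methylene. With four different groups on it, C7 is a stereocentre, and the reactant is drawn as one enantiomer. C3 and C4 are joined by a double bond, C4 and C6 by a single bond, and C6 and C9 by a double bond, so the diene runs C3, C4, C6, C9. C3, C4 and C6 each carry one hydrogen. C9 carries one hydrogen too, and it is tied to the same ring methylene as C7.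

Two routes link C7 to C9: one through the ring methylene, the other along C3, C4 and C6. The shift is counted along the second route, with C7 as atom one and C9 as atom five.

Now the bookkeeping. H7-C7 breaks and H7-C9 forms, so H7 ends on C9. The carbon skeleton stays as it is: the ring stays closed, and the oxazole ring stays on C7. The double bonds shift along the chain. C7-C3 rises to a double bond, and C4-C6 rises to a double bond. C3-C4 drops to a single bond, and C6-C9 drops to a single bond.

On the right, then, stands an isomer of the reactant. C7 now carries the oxazole ring, no hydrogen and a double bond to C3, and the new diene runs C7, C3, C4, C6. The oxazole ring is therefore attached to a carbon of the diene. C9 is now a ring methylene, holding the former H7 and its original hydrogen, and it stands next to the old ring methylene, which is attached to C7. The product as drawn is free of stereocentres.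

Energies are electronic, at B3LYP-D3(BJ)/def2-SVP in the gas phase, counted from the minimum at the reactant end of the path; how far a bond has come means the share made of its change in Wiberg bond order between the path's two ends. 37.7 kcal/mol is the barrier, -7.4 kcal/mol the reaction energy. At the saddle point H7-C9 measures 1.55 Å (bond order 0.41) and H7-C7 measures 1.51 Å (bond order 0.43). On the mean the two forming and breaking bonds have come 48% of their way at the saddle point; the 508 steps of its class computed alike show a median of 49%, eight of ten between 47% and 51%: this step lies at the lower edge of that span, within a point of its end. These steps split at their median reaction energy, -3.4 kcal/mol: the half with the lower reaction energies has its saddle points at a median of 49%, the other half at 50%: within a point of each other: in this class the two halves do not part; this step is of the half with the lower reaction energies. Beside two other classes computed alike, from the most downhill on, each with its median reaction energy and the median of how far the bonds have come at its saddle points: a retro-Diels-Alder loss of dinitrogen from a 3,6-dihydropyridazine to a diene, 274 steps: -31.5 kcal/mol, 38%; a hetero-Diels-Alder reaction of a diene with a heterodienophile, 614 steps: -15.4 kcal/mol, 43%; this step's class, 508 steps: -3.4 kcal/mol, 49%. In this step's class the bonds have come within 2 points of the class's median in eight of ten or more of the steps: so much to allow for on a next step of the class.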